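Look at `CC(C)(C)O/[CH:9]=[CH:5]\[CH2:7][O:8][CH:6]=[CH2:2]` with me and read what sits where. C9 carries the tert-butoxy group and is joined by a double bond to C5. C5 holds the methylene carbon C7, and C7 is bound to the ether oxygen O8. On the other side of O8 you find a vinyl group, C6 and the terminal methylene C2. So you have an allyl vinyl ether with an alkoxy group on the end of the allyl part.

What has to happen to reach `CC(C)(C)O[C@@H:9]([CH2:2][CH:6]=[O:8])[CH:5]=[CH2:7]`? One new bond: C2-C9 forms. One bond goes: O8-C7 breaks. The rest is a reshuffling of double bonds around these two events. C6-O8 rises to a double bond, and that gives the aldehyde. C7-C5 rises to a double bond, and that gives the new vinyl group. C2-C6 drops to a single bond, and C5-C9 drops to a single bond. C9 ends up with four different partners, so it becomes a stereocentre.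

How are the reacting atoms arranged at the saddle point? They form a ring of six atoms, and the calculation finds it in the boat shape.

Now the questions. How high is the climb to this saddle point? How does the figure depend on the level that is asked? You need a convention before any energy is named: barriers are counted from the reactant at its lowest located minimum; unless something else is named they are given in electronic energy, in the gas phase, at B3LYP-D3(BJ)/def2-SVP. The saddle point and the minima on both sides of it were optimised at that level, and all other levels are single points on those structures.

Start at the geometry's own level, where the step has a barrier of 32.1 kcal/mol in electronic energy above the reactant at its lowest located minimum at B3LYP-D3(BJ)/def2-SVP in the gas phase. What does the product side look like there? The computed answer is a reaction energy in electronic energy between the separate, relaxed molecules of the two sides at B3LYP-D3(BJ)/def2-SVP in the gas phase that comes to -10.4 kcal/mol.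

Keep the name of the method and exchange the basis set: in electronic energy in the gas phase, the change from B3LYP-D3(BJ)/def2-SVP to B3LYP-D3(BJ)/6-31G(d)//B3LYP-D3(BJ)/def2-SVP moves the barrier, counted from the reactant at its lowest located minimum, by 0.8 kcal/mol, which counts as about the same.

Next in line is another method with the first basis set: in electronic energy in the gas phase, the change from B3LYP-D3(BJ)/def2-SVP to PBE0-D3(BJ)/def2-SVP//B3LYP-D3(BJ)/def2-SVP raises the barrier, counted from the reactant at its lowest located minimum, by 4.0 kcal/mol.

Stay with that basis set once again: in electronic energy in the gas phase, the change from B3LYP-D3(BJ)/def2-SVP to ωB97X-D/def2-SVP//B3LYP-D3(BJ)/def2-SVP raises the barrier, counted from the reactant at its lowest located minimum, by 7.9 kcal/mol.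

Two levels are left, and they share a method. For one of them, in electronic energy in the gas phase, the change from B3LYP-D3(BJ)/def2-SVP to M06-2X/6-31G(d)//B3LYP-D3(BJ)/def2-SVP raises the barrier, counted from the reactant at its lowest located minimum, by 9.2 kcal/mol. For the other, in electronic energy in the gas phase, the change from B3LYP-D3(BJ)/def2-SVP to M06-2X/def2-TZVP//B3LYP-D3(BJ)/def2-SVP raises the barrier, counted from the reactant at its lowest located minimum, by 7.8 kcal/mol.

Do you want all six side by side for your notes? Here they are: keeping the structures of the saddle point and of the minima on both sides as B3LYP-D3(BJ)/def2-SVP gave them, the barrier in electronic energy above the reactant at its lowest located minimum in the gas phase is 32.1 kcal/mol at B3LYP-D3(BJ)/def2-SVP, 31.3 kcal/mol at B3LYP-D3(BJ)/6-31G(d), 41.3 kcal/mol at M06-2X/6-31G(d), 39.9 kcal/mol at M06-2X/def2-TZVP, 36.1 kcal/mol at PBE0-D3(BJ)/def2-SVP and 40.0 kcal/mol at ωB97X-D/def2-SVP.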